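I start with what is drawn. Partner A is `C=CC[N+:4](=[CH2:7])[O-:9]`, which bears N4, C7 and O9, and partner B is `[CH2:2]=[CH:8]C(N)=O`, which bears C2 and C8. On partner A, N4 carries an allyl group, a terminal methylene C7 and the oxygen O9; N4 has the formal positive charge and O9 the negative one. On partner B, C2 is an unsubstituted methylene end, and C8 bears the primary amide group.

Which bonds must change? C7-C2 forms. O9-C8 forms. That joins C7, N4, O9, C8 and C2, so a ring closes, and the product is `C=CC[N:4]1[CH2:7][CH2:2][C@H:8](C(N)=O)[O:9]1`. C7-N4 drops to a single bond. C2-C8 drops to a single bond.

Now I want a guess, made from the structures alone. The forecaster mistook C7 for the nucleophilic end of partner A, which in a nitrone like this is the oxygen O9, and reasoned that C2 would be the electrophilic site of partner B. It expected some charge to pass from partner A to partner B. The forecaster thought that C7 would engage C2 first, and that the electron density building on C8 would be stabilised by the amide group. The carbon-carbon contact should then be the tighter one at the saddle point, and the carbon-oxygen contact should be the wider one. For the barrier, the forecaster argued that counting from a bound complex would add to the height.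

I turn to the saddle point. The reacting atoms form a ring of five, endo, with the amide carbonyl group s-cis to the C2-C8 double bond. The optimised structure has lengths of 2.03 Å for C7-C2 and 2.24 Å for O9-C8 at the transition state. On the carbon-carbon distance, the forecast of 2.15 Å for C7-C2 is 0.12 Å longer than the calculated value and counts as a hit. The forecast of 2.35 Å for O9-C8 is 0.11 Å longer than the calculated value and counts as a hit.

How far has each bond come? I need a convention here: bond orders are Wiberg bond orders in the IAO basis and charges are IAO charges, at B3LYP-D3(BJ)/def2-SVP. C7-C2 has covered 48% of the way to its product bond order at the transition state, and O9-C8 has covered 29% of the way to its product bond order. As for the sequence, along the path O9-C8 lags behind C7-C2. Which of the two is further: the blind forecast that C7-C2 would be further along than O9-C8 at the transition state holds: at the transition state, O9-C8 is less advanced than C7-C2. Where between the two ends does the saddle point lie? This is an early transition state, and the path has a single stage.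

Which partner gives electrons? I check the orbitals: the gap from the HOMO of partner B to the LUMO of partner A at B3LYP-D3(BJ)/def2-SVP, 6.3 eV, is larger than the gap from the HOMO of partner A to the LUMO of partner B at B3LYP-D3(BJ)/def2-SVP, 5.0 eV. The charge count says that partner A has given up 0.07 e of charge at the transition state.

Now the height. One statement for all energies: unless something else is named, an energy here is a free energy (low modes after Grimme, 1 atm) at ωB97X-D/def2-TZVP on geometries from B3LYP-D3(BJ)/def2-SVP in the gas phase, and a barrier is counted from the complex of the two partners. The climb comes out as a barrier of 16.6 kcal/mol in free energy (low modes after Grimme, 1 atm) above the complex of the two partners at ωB97X-D/def2-TZVP//B3LYP-D3(BJ)/def2-SVP in the gas phase. Where does the step end? The calculation finds a -21.2 kcal/mol reaction energy in free energy (low modes after Grimme, 1 atm) between the minima at the two ends of the path at ωB97X-D/def2-TZVP//B3LYP-D3(BJ)/def2-SVP in the gas phase. For the barrier height, the blind forecast of 21.0 kcal/mol for the barrier in free energy (low modes after Grimme, 1 atm) above the complex of the two partners at ωB97X-D/def2-TZVP//B3LYP-D3(BJ)/def2-SVP in the gas phase lies 4.4 kcal/mol over the calculated value.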